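What can the drawing alone establish? The reaction is `C[Si](C)(C)[CH:2]=[N+:6]=[N-:7].CC(=O)[C:4]#[CH:1]>>CC(=O)[C:4]1=[CH:1][N:7]=[N:6][C@@H:2]1[Si](C)(C)C`. C2 carries the trimethylsilyl group and one hydrogen, and it is bonded to N6, with N7 at the end of the diazo unit. C4 carries the acetyl group, and C1, its partner in the triple bond, carries one hydrogen. The new bond C2-C4 therefore joins the two carbons that bear these groups. The step drawn here, read from left to right, is a 1,3-dipolar cycloaddition of a diazo compound to an alkyne. Two bonds form, C2-C4 and N7-C1, and the product holds a five-membered ring of C2, C4, C1, N7 and N6. C2-N6 drops to a single bond, and C4-C1 goes from triple to double. At the saddle point the reacting atoms form a ring of five atoms.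

All of this rests on one set of geometries. The saddle point and the minima on both sides were optimised at B3LYP-D3(BJ)/def2-SVP, and every other level is a single point on those geometries. What has to be known now? How high is the barrier, and is that number tied to the level? Barriers are counted from the separated molecules; unless something else is named they are given in electronic energy, in the gas phase, at B3LYP-D3(BJ)/def2-SVP. The geometry's own level gives a barrier of 5.8 kcal/mol in electronic energy above the separated molecules at B3LYP-D3(BJ)/def2-SVP in the gas phase. What do the single points say? The first of them brings a barrier of 14.0 kcal/mol in electronic energy above the separated molecules at B3LYP/6-31G(d)//B3LYP-D3(BJ)/def2-SVP in the gas phase. The second has a barrier of 15.1 kcal/mol in electronic energy above the separated molecules at B3LYP/def2-SVP//B3LYP-D3(BJ)/def2-SVP in the gas phase. Next in line stands a barrier of 9.0 kcal/mol in electronic energy above the separated molecules at M06-2X/6-31G(d)//B3LYP-D3(BJ)/def2-SVP in the gas phase. The fourth single point yields a barrier of 13.2 kcal/mol in electronic energy above the separated molecules at M06-2X/def2-TZVP//B3LYP-D3(BJ)/def2-SVP in the gas phase. The fifth brings a barrier of 8.5 kcal/mol in electronic energy above the separated molecules at PBE0-D3(BJ)/def2-TZVP//B3LYP-D3(BJ)/def2-SVP in the gas phase.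

And the step as a whole, from the two molecules to the ring? The geometry's own level gives a reaction energy in electronic energy between the separate, relaxed molecules of the two sides at B3LYP-D3(BJ)/def2-SVP in the gas phase that comes to -61.6 kcal/mol. The first single point has a reaction energy in electronic energy between the separate, relaxed molecules of the two sides at B3LYP/6-31G(d)//B3LYP-D3(BJ)/def2-SVP in the gas phase that comes to -55.1 kcal/mol. The second brings a reaction energy in electronic energy between the separate, relaxed molecules of the two sides at B3LYP/def2-SVP//B3LYP-D3(BJ)/def2-SVP in the gas phase that comes to -52.4 kcal/mol. The third yields a reaction energy in electronic energy between the separate, relaxed molecules of the two sides at M06-2X/6-31G(d)//B3LYP-D3(BJ)/def2-SVP in the gas phase that comes to -65.8 kcal/mol. The fourth gives a reaction energy in electronic energy between the separate, relaxed molecules of the two sides at M06-2X/def2-TZVP//B3LYP-D3(BJ)/def2-SVP in the gas phase that comes to -57.5 kcal/mol. The fifth closes the series with a reaction energy in electronic energy between the separate, relaxed molecules of the two sides at PBE0-D3(BJ)/def2-TZVP//B3LYP-D3(BJ)/def2-SVP in the gas phase that comes to -65.5 kcal/mol.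

One question remains: by how much does each barrier stand apart from the one at the geometry's own level? For the first single point, set against B3LYP-D3(BJ)/def2-SVP, B3LYP/6-31G(d)//B3LYP-D3(BJ)/def2-SVP raises the barrier, counted from the separated molecules, by 8.2 kcal/mol, both in electronic energy in the gas phase. For the second, set against B3LYP-D3(BJ)/def2-SVP, B3LYP/def2-SVP//B3LYP-D3(BJ)/def2-SVP raises the barrier, counted from the separated molecules, by 9.3 kcal/mol, both in electronic energy in the gas phase. For the third, set against B3LYP-D3(BJ)/def2-SVP, M06-2X/6-31G(d)//B3LYP-D3(BJ)/def2-SVP raises the barrier, counted from the separated molecules, by 3.1 kcal/mol, both in electronic energy in the gas phase. For the fourth, set against B3LYP-D3(BJ)/def2-SVP, M06-2X/def2-TZVP//B3LYP-D3(BJ)/def2-SVP raises the barrier, counted from the separated molecules, by 7.4 kcal/mol, both in electronic energy in the gas phase. For the fifth, set against B3LYP-D3(BJ)/def2-SVP, PBE0-D3(BJ)/def2-TZVP//B3LYP-D3(BJ)/def2-SVP raises the barrier, counted from the separated molecules, by 2.7 kcal/mol, both in electronic energy in the gas phase.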